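`C[C:8](C)=[N:6][CH:2](C)[CH:9]=O`

Two methyl groups sit on C8, a methyl group and a hydrogen sit on C2, and the formyl carbon C9 sits on C2 as well, all as this step draws them: `C[C:8](C)=[N:6][CH:2](C)[CH:9]=O>>C[C:8](C)(/[N:6]=[CH:2]/C)[CH:9]=O`. What is called its class here: steps of two public data sets, computed anew, whose bonds form, break and change in order between the same elements and in the same pattern as this one's.

The reactant is an imine and an aldehyde in one molecule. Its carbon-nitrogen double bond runs between C8 and N6, and N6 carries no hydrogen: its two neighbours are C8 and C2. C8 bears nothing beyond the two methyl groups and N6. C2 is a saturated carbon with four different neighbours: N6, C9, a methyl group and a hydrogen. C9 is the carbon of the formyl group, with its own hydrogen and its double bond to oxygen. N6 alone stands between C2 and C8, so the chain C2, N6, C8 has three atoms, and C9 is attached at one end of it.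

The product holds the same atoms, six carbons, one nitrogen and one oxygen, so the step is an isomerisation: the formyl group changes its place on that chain. C8-C9 forms and C2-C9 breaks. That is one bond made and one lost, both at C9, which keeps its hydrogen and its oxygen. C2-N6 rises to a double bond and C8-N6 drops to a single bond. C8 now bears the formyl group beside its two methyl groups and N6, a carbon with four neighbours and no hydrogen; C2 now bears its methyl group and hydrogen beside the double bond to N6. At the saddle point the reacting atoms form a ring of four atoms: C2, N6, C8 and C9.

Gas phase, electronic energies, barriers from the minimum at the reactant end of the path; the geometries come from B3LYP-D3(BJ)/def2-SVP. -0.8 kcal/mol: by so much this step's barrier moves from B3LYP/def2-SVP, 67.9 kcal/mol, to B3LYP-D3(BJ)/def2-SVP, 67.1 kcal/mol. Of its class 135 steps are computed alike: for them that move has a median of -0.6 kcal/mol, and eight of ten lie between -1.4 kcal/mol and +0.3 kcal/mol: this step lies inside that span. What to allow for on a next step of this class computed alike: 0.9 kcal/mol around the barrier at B3LYP/def2-SVP with the class's median added, as in eight of ten or more of these steps. For this step the sum is 67.3 kcal/mol and the barrier at B3LYP-D3(BJ)/def2-SVP 67.1 kcal/mol: 0.2 kcal/mol apart, within the allowance; with nothing added the two barriers lie 0.8 kcal/mol apart; this step is itself among the 135 steps counted.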